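`CC(C)/[CH:1]=[S+:5]/[O-:9].CC/[CH:2]=[CH:7]/C>>CC[C@@H:2]1[C@@H:1](C(C)C)[S:5][O:9][C@H:7]1C`

`CC(C)/[CH:1]=[S+:5]/[O-:9].C/[CH:7]=[CH:2]/c1ccoc1>>CC(C)[C@@H:1]1[S:5][O:9][C@H:7](C)[C@H:2]1c1ccoc1`

The two reactions shown share their class: either one, taken from left to right as drawn, is a 1,3-dipolar cycloaddition of a sulfine (a thiocarbonyl oxide) to an alkene.

Both the ethyl member and the 3-furyl member start from the same sulfine: an isopropyl group stands on C1, C1 is double-bonded to S5, and S5 carries O9. The left-hand side of each reaction holds that sulfine and an open-chain alkene, with C2 double-bonded to C7 and a methyl group on C7. The right-hand side of each holds one neutral molecule, built on a ring of five atoms that runs C1, S5, O9, C7, C2. Two bonds form, C1-C2 and O9-C7, and none breaks as drawn. C1-S5 drops to a single bond, and C2-C7 drops to a single bond. The positive charge on S5 and the negative charge on O9 are gone on the right-hand side. The one group that changes from member to member stands on C2. In the ethyl member it is a two-carbon chain; in the 3-furyl member it is a furan ring, joined through a ring carbon that is one atom away from the ring oxygen. On the left-hand side that group stands directly on an alkene carbon, and on the right-hand side it stands on the ring carbon C2, which carries the new bond to C1.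

Reactants and products keep the structures optimised at B3LYP-D3(BJ)/def2-SVP, at whichever level their energy is computed; what is compared throughout is the electronic reaction energy in the gas phase; right-hand side less left-hand side, taken between the separate, relaxed molecules of the two sides: that is either member's reaction energy; lower means further towards the negative; at 1.0 kcal/mol or less apart, two reaction energies are too close to call. Taken at B3LYP/def2-SVP, the reaction energy is -33.5 kcal/mol in the ethyl member's case and -32.2 kcal/mol in the 3-furyl member's; the ethyl member's reaction energy is the lower of the two, by 1.3 kcal/mol. The ethyl member has a reaction energy of -44.0 kcal/mol at B3LYP-D3(BJ)/def2-SVP, the 3-furyl member one of -43.0 kcal/mol, 1.0 kcal/mol from each other: no lower member is named. Run the 3-furyl member's reaction forwards and the ethyl member's backwards, on paper: the energy of that exchange is the 3-furyl member's reaction energy less the ethyl member's. Putting B3LYP-D3(BJ)/def2-SVP in place of B3LYP/def2-SVP shifts the ethyl member's reaction energy by -10.5 kcal/mol and the 3-furyl member's by -10.8 kcal/mol: the difference goes from +1.3 kcal/mol to +1.0 kcal/mol, a change of 0.3 kcal/mol. The count for this class covers 480 pairs built from 376 reactions: 0.5 kcal/mol is the median size of a difference's change, 9.4 kcal/mol that of a reaction energy's shift; in eight pairs out of ten the change is 1.2 kcal/mol or less; 372 pairs can be ranked at B3LYP/def2-SVP, and at B3LYP-D3(BJ)/def2-SVP the ranking is unchanged in 347, reversed in none and lost, as too close, in 25; that count includes this pair. Given a further pair from this class, the difference at B3LYP/def2-SVP serves as the estimate at B3LYP-D3(BJ)/def2-SVP, to within 1.2 kcal/mol eight times out of ten; of the 372 ranked pairs the ranking survives in 347; the 0.5 kcal/mol of a difference compares with 9.4 kcal/mol for a reaction energy on its own: at least double; the accuracy of either level is not what these counts test. Held against that rule, this pair's difference changes by 0.3 kcal/mol, within the rule's 1.2 kcal/mol; and a ranking is possible at B3LYP/def2-SVP (the ethyl member lower) but not at B3LYP-D3(BJ)/def2-SVP.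

How often such an estimate holds was counted on some computed cases of the class; for further cases it may hold less often.

A basis as small as def2-SVP describes oxidised sulfur poorly. B3LYP-D3(BJ)/def2-SVP puts the reaction energies too low: on the same geometries ωB97M-V/def2-TZVP gives -36.3 kcal/mol for the ethyl member and -36.4 kcal/mol for the 3-furyl member.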